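Which of the two orientations in which `c1ccc([C:1]#[N+:3][S-:6])cc1` can join `CC(C)[C:5]#[CH:2]` shows the lower barrier, and what sets the two transition states apart?

In the sulfur-bearing molecule C1 carries the phenyl group and is triply bonded to N3, which bears a formal positive charge; N3 is joined to S6, which bears a formal negative charge. In the other molecule C5 carries the isopropyl group, C2 carries a hydrogen, and a triple bond joins the two. C1 and S6 are the atoms that take up the triple bond, and each can meet either of its carbons. That gives a fork.

On the path named substituted carbon at carbon, drawn `c1ccc([C:1]#[N+:3][S-:6])cc1.CC(C)[C:5]#[CH:2]>>CC(C)[c:5]1[c:1](-c2ccccc2)[n:3][s:6][cH:2]1`, C1-C5 forms and S6-C2 forms. The product `CC(C)c1csnc1-c1ccccc1` has the isopropyl-bearing carbon bonded to the phenyl-bearing carbon, and the hydrogen-bearing carbon bonded to sulfur. On the path named substituted carbon at sulfur, drawn `c1ccc([C:1]#[N+:3][S-:6])cc1.CC(C)[C:5]#[CH:2]>>CC(C)[c:5]1[s:6][n:3][c:1](-c2ccccc2)[cH:2]1`, C1-C2 forms and S6-C5 forms. Its product `CC(C)[c:5]1[cH:2][c:1](-c2ccccc2)[n:3][s:6]1` has the isopropyl-bearing carbon bonded to sulfur, and the hydrogen-bearing carbon stands between the two other ring carbons. Each product holds a five-membered ring. On both paths C1-N3 and the carbon-carbon triple bond are triple as drawn on the left and part of that ring on the right.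

Three questions stay open. How far have the new bonds come at each transition state? How high is each barrier? What goes with the barrier?

By bond order is meant the Wiberg bond order in the IAO basis, by charge the IAO charge, at B3LYP-D3(BJ)/def2-SVP. The optimised saddle point of the path that makes C1-C5 shows lengths of 2.34 Å for C1-C5 and 2.66 Å for S6-C2 at the transition state of the substituted carbon at carbon path. How do these two new bonds compare in progress? S6-C2 and C1-C5 are about equally far along at the transition state of the substituted carbon at carbon path. The saddle point of the path that makes C1-C2 shows lengths of 2.25 Å for C1-C2 and 2.84 Å for S6-C5 at the transition state of the substituted carbon at sulfur path. Where do the two saddle points stand along their paths? The transition state is early in both paths.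

Now the barriers. What follows is electronic energy at ωB97M-V/def2-TZVP on geometries from B3LYP-D3(BJ)/def2-SVP in the gas phase, with each barrier counted from the separated molecules, wherever nothing else is named. In the calculation, going from the substituted carbon at carbon path to the substituted carbon at sulfur path lowers the barrier in electronic energy above the separated molecules at ωB97M-V/def2-TZVP//B3LYP-D3(BJ)/def2-SVP in the gas phase by 1.3 kcal/mol, from 12.5 kcal/mol to 11.2 kcal/mol. On these barriers, the substituted carbon at sulfur path is favoured over the substituted carbon at carbon path, of the paths computed. A second pair of barriers belongs beside these: the barrier in electronic energy above the separated molecules at B3LYP-D3(BJ)/def2-SVP in the gas phase on the substituted carbon at sulfur path, 6.8 kcal/mol, is lower than that on the substituted carbon at carbon path, 8.8 kcal/mol.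

What of the products? The reaction energy in electronic energy between the separate, relaxed molecules of the two sides at ωB97M-V/def2-TZVP//B3LYP-D3(BJ)/def2-SVP in the gas phase on the substituted carbon at sulfur path, -85.9 kcal/mol, is lower than that on the substituted carbon at carbon path, -83.8 kcal/mol.

Then the transition states themselves, one atom at a time. Which charges do the carbon atoms of the triple bond carry there? One saddle point has a charge of -0.08 e on C5 at the transition state of the substituted carbon at carbon path and a charge of -0.22 e on C2. The other has a charge of -0.01 e on C5 at the transition state of the substituted carbon at sulfur path and a charge of -0.27 e on C2. At C1 the comparison is between a charge of 0.10 e on C1 at the transition state of the substituted carbon at carbon path and a charge of 0.12 e on C1 at the transition state of the substituted carbon at sulfur path. At sulfur, the charge on S6 at the transition state of the substituted carbon at sulfur path, 0.00 e, is more negative than that at the transition state of the substituted carbon at carbon path, 0.04 e.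

Does the charge on S6 at the transition state go along with the barrier here?

In this pair the lower barrier in electronic energy above the separated molecules at ωB97M-V/def2-TZVP//B3LYP-D3(BJ)/def2-SVP in the gas phase goes with the less positive charge on S6 at the transition state.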